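`O=[C:8]=[C:3](F)F.CC[C:9]#[C:1]c1ccoc1`

Two fluorine atoms sit on C3, and C8 carries the oxygen atom. In the other molecule, C1 bears a furan ring and C9 an ethyl group. The reaction as drawn is `O=[C:8]=[C:3](F)F.CC[C:9]#[C:1]c1ccoc1>>CC[C:9]1=[C:1](c2ccoc2)[C:8](=O)[C:3]1(F)F`. Partner A is `O=[C:8]=[C:3](F)F`, which bears C3 and C8, and partner B is `CC[C:9]#[C:1]c1ccoc1`, which bears C1 and C9.

As drawn, from left to right, this step is a [2+2] cycloaddition of a ketene with an alkyne to a cyclobutenone.

What has to change in the bonds? C3-C9 forms and C8-C1 forms. C3-C8 drops to a single bond, and C1-C9, drawn triple in partner B, is drawn double in the product. The product holds a four-membered ring, with the furan ring and the ethyl group on its carbon-carbon double bond and the two fluorine atoms on the carbon next to the carbonyl group.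

Does the path pause at an intermediate on the way to that ring? The calculation settles this directly: the path has a single stage.

How close have the reacting atoms come at the saddle point? The optimised structure there, with a single imaginary frequency of 276i cm-1, has 2.73 Å for C3-C9 and 1.93 Å for C8-C1 at the transition state.

The charges are IAO charges and the bond orders are of Wiberg's kind, in the IAO basis, at B3LYP-D3(BJ)/def2-SVP. How far has each new bond come at this point? C3-C9 has covered 7% of the way to its product bond order at the transition state, while C8-C1 has covered 36% of the way to its product bond order. As for the sequence, along the path C8-C1 changes before C3-C9.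

Where between reactant and product does this structure lie? Here, the transition state is early.

Which way do electrons move as the two partners meet? The frontier orbitals offer two pairings, and the gap from the HOMO of partner B to the LUMO of partner A at B3LYP-D3(BJ)/def2-SVP, 3.3 eV, is smaller than the gap from the HOMO of partner A to the LUMO of partner B at B3LYP-D3(BJ)/def2-SVP, 6.3 eV. At the saddle point itself, partner B has given up 0.28 e of charge at the transition state.

The remaining questions concern energy: what does the climb cost, and where does the step end? From here on, what follows is free energy (low modes after Grimme, 1 M) at ωB97M-V/def2-TZVP on geometries from B3LYP-D3(BJ)/def2-SVP in the gas phase, with each barrier counted from the separated molecules, wherever nothing else is named. The climb comes out as a 15.6 kcal/mol barrier at ωB97M-V/def2-TZVP//B3LYP-D3(BJ)/def2-SVP in the gas phase, in free energy (low modes after Grimme, 1 M), above the separated molecules. The step ends with a reaction energy of -60.8 kcal/mol at ωB97M-V/def2-TZVP//B3LYP-D3(BJ)/def2-SVP in the gas phase, in free energy (low modes after Grimme, 1 M), between the separate, relaxed molecules of the two sides.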